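`CN(C)/[CH:8]=[CH:9]/[CH:4]=[CH2:6].C[C:2]#[C:1]C#N`

The ring in which the bonds change has six atoms, C8, C9, C4, C6, C2 and C1, in the reaction drawn as `CN(C)/[CH:8]=[CH:9]/[CH:4]=[CH2:6].C[C:2]#[C:1]C#N>>CN(C)[C@@H:8]1[CH:9]=[CH:4][CH2:6][C:2](C)=[C:1]1C#N`. As drawn, from left to right, this step is a Diels-Alder reaction with an alkyne as the dienophile. C8, C9, C4 and C6 belong to the chain of `[CH2:6]=[CH:4]/[CH:9]=[CH:8]/N(C)C`, and C2 and C1 to the triple bond of `C[C:2]#[C:1]C#N`. C8 carries the dimethylamino group, C2 a methyl group and C1 the cyano group. C6-C2 and C8-C1 are the two new bonds. C4-C9 rises to a double bond, C6-C4 and C9-C8 drop to single bonds, and C2-C1 drops to a double bond.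

How high is the saddle point of this step? What kind of energy does the answer use, and from which starting point is it counted? The setting, unless another is named: electronic energy, ωB97M-V/def2-TZVP//B3LYP-D3(BJ)/def2-SVP, the gas phase, with a barrier measured from the separated molecules. The calculation finds a barrier of 15.5 kcal/mol at ωB97M-V/def2-TZVP//B3LYP-D3(BJ)/def2-SVP in the gas phase, in electronic energy, above the separated molecules.

The same saddle point carries other numbers once the kind of energy is varied. With zero-point energy, the step has a barrier of 17.4 kcal/mol at ωB97M-V/def2-TZVP//B3LYP-D3(BJ)/def2-SVP in the gas phase, in electronic energy with zero-point energy, above the separated molecules. The enthalpy of activation is the difference in enthalpy between the transition state and the starting species, with vibrational and thermal energy and the pressure-volume term included. In enthalpy, the step has a barrier of 16.6 kcal/mol at ωB97M-V/def2-TZVP//B3LYP-D3(BJ)/def2-SVP in the gas phase, in enthalpy, above the separated molecules. The harmonic treatment of free energy yields a barrier of 29.7 kcal/mol at ωB97M-V/def2-TZVP//B3LYP-D3(BJ)/def2-SVP in the gas phase, in free energy (harmonic, 1 atm), above the separated molecules. With the low modes treated after Grimme, the figure is a barrier of 30.2 kcal/mol at ωB97M-V/def2-TZVP//B3LYP-D3(BJ)/def2-SVP in the gas phase, in free energy (low modes after Grimme, 1 atm), above the separated molecules. The standard state is the remaining variable: the harmonic treatment then yields a barrier of 27.8 kcal/mol at ωB97M-V/def2-TZVP//B3LYP-D3(BJ)/def2-SVP in the gas phase, in free energy (harmonic, 1 M), above the separated molecules. The treatment after Grimme yields a barrier of 28.3 kcal/mol at ωB97M-V/def2-TZVP//B3LYP-D3(BJ)/def2-SVP in the gas phase, in free energy (low modes after Grimme, 1 M), above the separated molecules.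

From where is the count taken? The two molecules also form a complex at the reactant end of the path, and that minimum is a starting point of its own. Counted from there, the step has a barrier of 18.4 kcal/mol at ωB97M-V/def2-TZVP//B3LYP-D3(BJ)/def2-SVP in the gas phase, in electronic energy, above the complex of the two partners. Free energy from the same minimum, with the low modes after Grimme, yields a barrier of 21.5 kcal/mol at ωB97M-V/def2-TZVP//B3LYP-D3(BJ)/def2-SVP in the gas phase, in free energy (low modes after Grimme, 1 M), above the complex of the two partners. Counted from the complex of the two partners the barrier in electronic energy at B3LYP-D3(BJ)/def2-SVP in the gas phase is 5.1 kcal/mol higher than counted from the separated molecules. One caution: in a basis of this size each partner borrows the other's basis functions once the two are close, which lowers the complex and the transition state by a few kcal/mol against the separated molecules (basis-set superposition).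

What remains is where the step leads, the product `CC1=C(C#N)[C@H](N(C)C)C=CC1`. The step has a reaction energy of -48.4 kcal/mol at B3LYP-D3(BJ)/def2-SVP in the gas phase, in electronic energy, between the minima at the two ends of the path. The path has a reaction energy of -53.9 kcal/mol at ωB97M-V/def2-TZVP//B3LYP-D3(BJ)/def2-SVP in the gas phase, in electronic energy, between the minima at the two ends of the path.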